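Two bonds have to be made in `C/[N:5]=[N+:4](\C)[N-:7]C(=O)C(F)(F)F.N#CC[C:8]#[CH:9]>>C[N:5]1[N:4](C)[N:7](C(=O)C(F)(F)F)[CH:9]=[C:8]1CC#N`: N5-C8 and N7-C9. Every pair of atoms joined in the reactants stays joined in the product, so nothing breaks outright. The three nitrogens form a chain. N5 carries a methyl group, the central N4 carries a methyl group and the formal positive charge, and N7 carries the formal negative charge and the trifluoroacetyl group. In the other molecule, C8 bears the cyanomethyl group and C9 is the terminal carbon with its hydrogen. The two new bonds tie the ends of the nitrogen chain to the ends of the triple bond, so a five-membered ring closes. In that ring N5-N4 drops to a single bond, C8-C9 is left as a double bond, and the formal charges are gone. As drawn, from left to right, this step is a 1,3-dipolar cycloaddition of an azimine to an alkyne.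

At the saddle point the reacting atoms form a ring of five atoms. That saddle point and the minima on both sides were optimised at B3LYP-D3(BJ)/def2-SVP, and M06-2X/6-31G(d) and PBE0-D3(BJ)/def2-SVP enter as single points on those optimised structures. How high is the barrier at the level of the optimisation? What reaction energy belongs to it? And how far do these numbers differ at the two other levels?

Unless something else is named, an energy here is an electronic energy at B3LYP-D3(BJ)/def2-SVP in the gas phase, and a barrier is counted from the separated molecules. The climb to the saddle point comes out as a 4.6 kcal/mol barrier in electronic energy above the separated molecules at B3LYP-D3(BJ)/def2-SVP in the gas phase. The ring closure as a whole carries a -65.7 kcal/mol reaction energy in electronic energy between the separate, relaxed molecules of the two sides at B3LYP-D3(BJ)/def2-SVP in the gas phase.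

The next level to take up is M06-2X/6-31G(d). Here the climb comes out as a 6.7 kcal/mol barrier in electronic energy above the separated molecules at M06-2X/6-31G(d)//B3LYP-D3(BJ)/def2-SVP in the gas phase. The ring closure as a whole carries a -68.0 kcal/mol reaction energy in electronic energy between the separate, relaxed molecules of the two sides at M06-2X/6-31G(d)//B3LYP-D3(BJ)/def2-SVP in the gas phase. Set against the level of the optimisation, in electronic energy in the gas phase, the change from B3LYP-D3(BJ)/def2-SVP to M06-2X/6-31G(d)//B3LYP-D3(BJ)/def2-SVP raises the barrier, counted from the separated molecules, by 2.1 kcal/mol.

The third level is PBE0-D3(BJ)/def2-SVP. The climb to the saddle point is then a 3.7 kcal/mol barrier in electronic energy above the separated molecules at PBE0-D3(BJ)/def2-SVP//B3LYP-D3(BJ)/def2-SVP in the gas phase, and the ring closure as a whole carries a -73.8 kcal/mol reaction energy in electronic energy between the separate, relaxed molecules of the two sides at PBE0-D3(BJ)/def2-SVP//B3LYP-D3(BJ)/def2-SVP in the gas phase. Set against the level of the optimisation once more, in electronic energy in the gas phase, the change from B3LYP-D3(BJ)/def2-SVP to PBE0-D3(BJ)/def2-SVP//B3LYP-D3(BJ)/def2-SVP moves the barrier, counted from the separated molecules, by 0.9 kcal/mol, which counts as about the same. Outside that comparison, ωB97M-V/def2-TZVP, which benchmarks usually find more accurate, gives this step a barrier of 10.8 kcal/mol and a reaction energy of -62.8 kcal/mol on the same geometries.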